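A look at `O=[c:4]1[o:9][c:5](-c2cccc(-c3ccc(F)cc3)c2)[n:2][s:1]1>>O=[C:4]=[O:9].Fc1ccc(-c2cccc([C:5]#[N+:2][S-:1])c2)cc1` goes straight to C4 and its two oxygens. The forecaster reasoned that this corner of the ring would leave as carbon dioxide. As drawn, from left to right, this step is a loss of carbon dioxide from a 1,3,4-oxathiazol-2-one to a nitrile sulfide.

Read the drawing as you would read any substrate. The ring has five atoms. It runs S1, C4, O9, C5, N2 and back to S1. C4 carries the carbonyl oxygen, and C5 carries the biaryl arm with its fluorine on the outer ring. Nothing in that arm changes in the drawing. Two ring bonds break, C5-O9 and S1-C4, and C4-O9 rises to a double bond. The products are `O=C=O` and `Fc1ccc(-c2cccc([C:5]#[N+:2][S-:1])c2)cc1`. In the second, C5 is joined to N2 by a triple bond and N2 carries S1, with a positive formal charge on N2 and a negative one on S1.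

The forecaster reasoned that two strong single bonds would have to be largely broken before the new double bonds were complete. It concluded that the step would need heat, and it guessed one figure for the barrier. The forecaster judged S1-C4 to be the weaker and the longer of the two breaking bonds. The carbonyl oxygen on C4 was thought to be already set up for carbon dioxide. The forecaster expected S1-C4 to stretch more at the transition state than C5-O9, and it guessed a length for each, with the sulfur-carbon distance the greater. The forecaster assumed that the products would lie slightly below the reactant or about level with it. It pictured both bonds as stretched but not yet cut at the saddle point. The transition state should then sit in the centre of the path.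

Now for the computed structures, and the ring bond between carbon and oxygen is the place to start reading. The computed path has C5-O9 at 1.37 Å at the reactant end of the path and C5-O9 at 2.05 Å at the transition state. The forecast of 1.95 Å for C5-O9 was 0.10 Å too short, which counts as a hit.

The sulfur side of the ring comes next. On the same path the other breaking bond shows S1-C4 at 1.79 Å at the reactant end of the path and S1-C4 at 2.19 Å at the transition state. The forecast of 2.30 Å for S1-C4 was 0.11 Å too long, which counts as a hit. The guess that S1-C4 would stretch more than C5-O9 does not hold, though S1-C4 remains the longer of the two.

A synthetic chemist asks next what the step costs. Unless something else is named, an energy here is an electronic energy at B3LYP-D3(BJ)/def2-SVP in the gas phase, and a barrier is counted from the reactant at its lowest located minimum. Between the two sides of the drawing, the calculation gives a reaction energy of 14.8 kcal/mol in electronic energy between the separate, relaxed molecules of the two sides at B3LYP-D3(BJ)/def2-SVP in the gas phase. At this level the separate products lie above the reactant, higher than the forecaster's guess of slightly below it or about level with it. The climb itself comes out as a barrier of 33.7 kcal/mol in electronic energy above the reactant at its lowest located minimum at B3LYP-D3(BJ)/def2-SVP in the gas phase. The blind forecast of 33.0 kcal/mol for the barrier in electronic energy above the reactant at its lowest located minimum at B3LYP-D3(BJ)/def2-SVP in the gas phase was 0.7 kcal/mol too low, which counts as a hit.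

What does the top of that climb look like? The bonds and the atoms can tell us. The bond orders are of Wiberg's kind, in the IAO basis and the charges are IAO charges. The two breaking bonds stand at a C5-O9 bond order of 0.27 at the transition state and an S1-C4 bond order of 0.53. Alongside them the same structure has a C5-N2 bond order of 2.22 and a C4-O9 bond order of 1.54.

The atoms give a second reading of the same path. The sulfur atom carries a charge of 0.35 e on S1 at the reactant end of the path and a charge of 0.11 e on S1 at the transition state. The carbon that leaves with the two oxygens has a charge of 0.37 e on C4 at the reactant end of the path and a charge of 0.51 e on C4 at the transition state. The ring oxygen, for its part, has a charge of -0.30 e on O9 at the reactant end of the path and a charge of -0.44 e on O9 at the transition state.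

Next comes the timing of the bond changes, which is what a chemist would want to picture when drawing the arrows. Along the path the bonds change in one stage, and along the path C5-O9 changes before S1-C4. The step has a synchronicity of 0.80 at the transition state.

How far have the two breaking bonds come by the top of the climb? C5-O9 has covered 74% of the way to its product bond order at the transition state, and S1-C4 has covered 49% of the way to its product bond order. The two breaking bonds have made 62% of their change in bond order on average. The blind forecast that the transition state would be central does not hold: the saddle point is late. With the geometries unchanged, a better level, ωB97M-V/def2-TZVP, gives this step a barrier of 41.3 kcal/mol. ωB97M-V/def2-TZVP also gives this step a reaction energy of +22.0 kcal/mol, though it may overshoot there.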